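`C[N:5](C)[C:1][CH2:2]C(F)(F)F`

Bonds to make and break: H2-C1 and H2-C2, in `C[N:5](C)[C:1][CH2:2]C(F)(F)F>>C[N:5](C)/[CH:1]=[CH:2]/C(F)(F)F`. As drawn, from left to right, this step is a 1,2-shift of hydrogen in a singlet carbene. Start with the reactant, `C[N:5](C)[C:1][CH2:2]C(F)(F)F`. C1 is the carbene carbon, and as drawn it has two neighbours, N5 and C2, and carries no hydrogen. N5 bears two methyl groups besides C1, so the dimethylamino group stands directly on the carbene carbon. C2 is a saturated carbon with four neighbours: C1, H2, a second hydrogen and the carbon of the trifluoromethyl group. So the trifluoromethyl group stands one atom away from the carbene carbon, on the same atom that gives up H2. Note for later: C1 and C2 are directly bonded in the reactant and stay bonded, so H2 passes between two adjacent atoms. H2-C1 forms, H2-C2 breaks, and C2-C1 rises to a double bond. N5-C1 is drawn as a single bond on both sides. The two methyl groups and the three carbon-fluorine bonds are drawn the same on both sides too. Neither structure carries a formal charge, and the two are isomers. The product is the enamine `C[N:5](C)/[CH:1]=[CH:2]/C(F)(F)F`. C1 now bears N5 and the former H2, C2 now bears the remaining hydrogen and the trifluoromethyl group, and the new double bond has the dimethylamino and trifluoromethyl groups on opposite sides as drawn. On geometries from B3LYP-D3(BJ)/def2-SVP throughout: electronic energies in the gas phase, with barriers from the reactant at its lowest located minimum. 31.6 kcal/mol at B3LYP-D3(BJ)/def2-SVP, 33.9 kcal/mol at B3LYP-D3(BJ)/def2-TZVP: this step's barrier moves by +2.3 kcal/mol between the two. For that change the class's median is +1.0 kcal/mol over 117 steps computed alike; eight of ten lie between +0.3 kcal/mol and +1.8 kcal/mol; this step lies over the upper end of that span. What to allow for on a next step of this class computed alike: 0.8 kcal/mol around the barrier at B3LYP-D3(BJ)/def2-SVP with the class's median added, as in eight of ten or more of these steps. For this step the sum did not come within the allowance: 32.6 kcal/mol, 1.3 kcal/mol from its barrier at B3LYP-D3(BJ)/def2-TZVP; with nothing added the two barriers lie 2.3 kcal/mol apart; this step is itself among the 117 steps counted.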